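What can be said about the height of this barrier before anything is computed for this molecule? The starting point is the drawing. The reactant `C[C@H:2]1[NH:9][C:6](=O)[CH2:3]1` is a ring of four atoms: C2, which bears a methyl group and a hydrogen, is bonded to the nitrogen N9; N9 is bonded to C6, which carries the doubly bonded oxygen; C6 is bonded to the methylene carbon C3; and C3 closes the ring back to C2. The products are `C[CH:2]=[CH2:3]` and `O=[C:6]=[NH:9]`. Two ring bonds on opposite sides must go: C3-C6 breaks and C2-N9 breaks. The two ring bonds that remain end up inside the fragments: C2-C3 rises to a double bond, and N9-C6 rises to a double bond. The four reacting atoms form a ring of four atoms at the transition state. One molecule becomes two.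

With the bond changes known, the reaction can be placed among others that undergo the same changes. What makes these reactions one class: C3-C6 and C2-N9 break, and C2-C3 and N9-C6 change their bond order; one reactant molecule; the RGD1 data set, computed anew at B3LYP-D3(BJ)/def2-SVP. Nothing else is shared by rule. The numbers of the class are counted over the 40 reactions of this class from the RGD1 data set that we have computed anew, each with a path of our own that joins its two ends. Before an energy is quoted its meaning has to be fixed: unless something else is named, an energy here is an electronic energy at ωB97M-V/def2-TZVP on geometries from B3LYP-D3(BJ)/def2-SVP in the gas phase, and a barrier is counted from the minimum at the reactant end of the path. How high do such barriers lie? The statistics give a median barrier of the class of 51.0 kcal/mol in electronic energy above the minimum at the reactant end of the path. Toward the bottom of the distribution stands a 10th-percentile barrier of the class of 37.8 kcal/mol.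

How is this turned into a number for the present molecule, and how good is it? Checked afterwards against the calculation, the class card's estimate of 50.1 kcal/mol for the barrier in electronic energy above the minimum at the reactant end of the path at ωB97M-V/def2-TZVP//B3LYP-D3(BJ)/def2-SVP in the gas phase, made without this reaction, came out 2.0 kcal/mol too low. How reliable is this procedure across the set? The test yields a mean absolute error of 11.5 kcal/mol for the card's own estimate of the barrier in electronic energy (the median of the other members), each member left out in turn.

Now the molecule's own energies. The located saddle point corresponds to a barrier of 52.1 kcal/mol in electronic energy above the minimum at the reactant end of the path at ωB97M-V/def2-TZVP//B3LYP-D3(BJ)/def2-SVP in the gas phase. Between ring and fragments lies a reaction energy of 12.4 kcal/mol in electronic energy between the minima at the two ends of the path at ωB97M-V/def2-TZVP//B3LYP-D3(BJ)/def2-SVP in the gas phase. As to its place along the path, the transition state is late.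

The same approach can be applied to geometry. How far are the two breaking bonds stretched at the saddle point? For the carbon-carbon bond the statistics show a median C3-C6 length of 1.87 Å at the transition states of the class and a 10th-percentile C3-C6 length of 1.69 Å. For the carbon-nitrogen bond they show a median C2-N9 length of 2.20 Å and a 90th-percentile C2-N9 length of 2.51 Å. Applied to this ring, the class card's estimate of 1.89 Å for C3-C6 at the transition state, made without this reaction, came out 0.04 Å too long. For the other bond, the class card's estimate of 2.14 Å for C2-N9 at the transition state, made without this reaction, came out 0.14 Å too short. The optimised saddle point itself has C3-C6 at 1.85 Å and C2-N9 at 2.28 Å at the transition state. Which of the two bonds has progressed further there? A measure is needed for that: the bond orders are of Wiberg's kind, in the IAO basis, at B3LYP-D3(BJ)/def2-SVP. By this measure, C2-N9 is further along than C3-C6 at the transition state.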